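Which bonds change in `c1c(O)ccc2c1CC[C@@]2(Cc1c([c:9]c(OC[CH:2]=[CH2:5])cc1)C)C#N>>c12c(cc(cc2)O)CC[C@]1(C#N)Cc1ccc2[c:9](c1C)[C@H:2](CO2)[CH2:5]`, and how high is the barrier of this step? In the reactant, C9 is the ring carbon that carries the radical, and its two ring neighbours bear the methyl group and the ether oxygen of the allyl group. C2 is the internal alkene carbon, attached to the ether methylene, and C5 is the terminal methylene. In the product, C2 is bonded to C9 and the radical sits on C5. Between the two drawn sides, C2-C9 forms and C5-C2 becomes a single bond.

Read left to right, the step is a five-membered ring closure by an aryl radical onto an allyl group.

The forecaster reasoned that the aryl radical at C9 would be very reactive. It expected a strongly exothermic step with an early transition state, so the forming C2-C9 bond should remain long. The forecaster thought the short tether might tighten that separation slightly. The forecaster judged that adding an aryl radical to an unactivated alkene would be intrinsically cheap. It reasoned that the tether would add a further cost, because the allyl group would have to rotate out of the ring plane and the oxygen lone pair would partly lose its conjugation with the ring.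

The transition state is the next question. The computed structure shows C2-C9 of length 2.30 Å in the transition structure, with C5-C2 measuring 1.34 Å at the transition state. Beside these stand C5-C2 at 1.32 Å at the reactant end of the path, C5-C2 at 1.48 Å at the path's end and C2-C9 at 1.52 Å at the product end. The blind guess of 2.30 Å for C2-C9 at the saddle turned out right to the printed digit.

How high is the barrier? Gas-phase electronic energy is meant, measured from the path's first minimum. Coordinates and energies stem from OrbMol v2, a neural network potential. The reactant faces a 3.0 kcal/mol barrier. The blind guess of 6.0 kcal/mol for the barrier ended up 3.0 kcal/mol too high. For the step as a whole, the calculation returns a reaction energy of -32.9 kcal/mol from the first minimum to the last. One starting conformer stands behind the barrier. The potential imitates ωB97M-V/def2-TZVPD.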